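Start with what the drawing of `C[N-:6][N+:1]#[C:3]C(F)(F)F` shows. A methyl group sits on N6, which bears the formal negative charge, and a trifluoromethyl group sits on C3. Between them stands N1, with the formal positive charge and a triple bond to C3. The partner, `[CH2:7]=[CH:2]C`, has a double bond between C2 and C7. Its methyl group sits on C2, while C7 is a plain methylene end with no substituent. N6 and C3 are the two ends of that chain of three atoms, and C2 and C7 are the two ends of the double bond.

Which bonds can form? There are two ways to join these ends. On the substituted carbon at nitrogen path, C3-C7 forms and N6-C2 forms, and the product is `C[C@H:2]1[CH2:7][C:3](C(F)(F)F)=[N:1][N:6]1C`. On the substituted carbon at carbon path, C3-C2 forms and N6-C7 forms, and the product is `C[C@H:2]1[CH2:7][N:6](C)[N:1]=[C:3]1C(F)(F)F`. Each product holds a ring of five atoms: N6, N1, C3 and the two carbons of the former double bond. On both paths the bond between C2 and C7 drops to a single bond, and C3-N1 drops to a double bond.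

Which of the two should come out with the lower barrier? The forecaster reasoned from the structures along two lines. The forecaster thought that the trifluoromethyl group would pull electron density out of the dipole, and that the carbon end C3 would carry the larger frontier coefficient. It reasoned that the methyl group of propene would donate into the double bond and leave the larger occupied-orbital coefficient on C7. The forecaster inferred that the best overlap would pair C3 with C7 and N6 with C2. The forecaster argued that the other pairing would bring the trifluoromethyl group and the methyl group on C2 near each other, while the small methyl group on N6 would tolerate the substituted carbon. The forecaster expected that the substituted carbon at nitrogen path would have the lower barrier. It judged that the gap between the two barriers would be clear.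

Unless something else is named, an energy here is an electronic energy at ωB97M-V/def2-TZVP on geometries from B3LYP-D3(BJ)/def2-SVP in the gas phase, and a barrier is counted from the separated molecules. For the two barriers, the blind forecast that the substituted carbon at nitrogen path would have the lower barrier holds: the barrier in electronic energy above the separated molecules at ωB97M-V/def2-TZVP//B3LYP-D3(BJ)/def2-SVP in the gas phase on the substituted carbon at carbon path, 7.8 kcal/mol, is higher than that on the substituted carbon at nitrogen path, 6.5 kcal/mol. The blind forecast of 2.0 kcal/mol for the gap by which the substituted carbon at nitrogen path would lie below the other, both barriers taken in electronic energy above the separated molecules at ωB97M-V/def2-TZVP//B3LYP-D3(BJ)/def2-SVP in the gas phase, came out 0.7 kcal/mol too large, which counts as a hit.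

In the calculation, the barrier in electronic energy above the separated molecules at ωB97M-V/def2-TZVP//B3LYP-D3(BJ)/def2-SVP in the gas phase of the substituted carbon at nitrogen path lies 1.3 kcal/mol below that of the substituted carbon at carbon path. The substituted carbon at nitrogen path is favoured over the substituted carbon at carbon path, of the paths computed.

How do the two transition states compare? The bond orders are of Wiberg's kind, in the IAO basis and the charges are IAO charges, at B3LYP-D3(BJ)/def2-SVP. The transition state is early in both paths. The two paths are about the same in the mean share of their change in bond order that the two forming bonds have made and the charge on C3, all at the transition state.

The next measure is synchronicity. The synchronicity at the transition state of the substituted carbon at nitrogen path, 0.78, is smaller than that at the transition state of the substituted carbon at carbon path, 0.94. For the forming bonds themselves, at the transition state of the substituted carbon at carbon path, C3-C2 and N6-C7 are about equally far along.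

How is charge spread over the reacting atoms? The calculation has -0.19 e on N6 at the transition state of the substituted carbon at nitrogen path, -0.30 e on C7 and -0.09 e on C2. The other path shows -0.17 e on N6 at the transition state of the substituted carbon at carbon path, -0.12 e on C2 and -0.28 e on C7.

What do the two products come to in energy? The reaction energy in electronic energy between the separate, relaxed molecules of the two sides at ωB97M-V/def2-TZVP//B3LYP-D3(BJ)/def2-SVP in the gas phase on the substituted carbon at carbon path, -74.2 kcal/mol, is higher than that on the substituted carbon at nitrogen path, -75.7 kcal/mol.

How far do the barriers hang on the level of theory? The geometry's own level gives a barrier on the substituted carbon at nitrogen path of 1.7 kcal/mol in electronic energy above the separated molecules at B3LYP-D3(BJ)/def2-SVP in the gas phase. Beside it stands a barrier on the substituted carbon at carbon path of 2.7 kcal/mol in electronic energy above the separated molecules at B3LYP-D3(BJ)/def2-SVP in the gas phase.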